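At the reactant end of the path no bond has started to change, and the reaction leads from two molecules to one: `COC(=O)[c:7]1oc(=O)[cH:9][cH:1][cH:4]1.CO[C:6]#[C:5]C>>COC(=O)[C@@:7]12OC(=O)[C@@H:9]([CH:1]=[CH:4]1)[C:5](C)=[C:6]2OC`. As drawn, from left to right, this step is a Diels-Alder reaction of a 2-pyrone with an alkyne. The pyrone `COC(=O)[c:7]1[cH:4][cH:1][cH:9]c(=O)o1` is a six-membered ring of five carbons and one oxygen. One ring carbon carries a carbonyl oxygen and stands next to the ring oxygen, and this pair of atoms forms the lactone unit. Going round the ring from the carbonyl carbon, the atoms are C9, C1, C4 and C7, and C7 is bonded to the ring oxygen. With localised bonds, the drawn ring has its double bonds at C9-C1 and C4-C7, with the single bond C1-C4 between them. C9 bears a hydrogen and stands next to the lactone carbonyl carbon. C1 and C4 each bear a hydrogen. C7 bears no hydrogen: it carries a methyl ester group, attached through the ester's carbonyl carbon, and it is also bonded to the ring oxygen. The alkyne `C[C:5]#[C:6]OC` has two different ends: C6 bears a methoxy group, attached through its oxygen, and C5 bears a methyl group.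

The labels pair C9 with C5 and C7 with C6. The methyl-bearing alkyne carbon thus meets the ring carbon next to the lactone carbonyl, and the methoxy-bearing alkyne carbon meets the ring carbon that holds the ester group. Two bonds form, C9-C5 and C7-C6, and no bond breaks. C5-C6 drops from a triple to a double bond. C9-C1 drops to a single bond, C4-C7 drops to a single bond, and C1-C4 rises to a double bond. The product `COC(=O)[C@:7]12[CH:4]=[CH:1][C@H:9](C(=O)O1)[C:5](C)=[C:6]2OC` is bicyclic. C7 and C9 are its bridgeheads, joined by three bridges of two atoms each: the lactone unit, the pair C1 and C4, and the pair C5 and C6. C7 now bears the ester group, the ring oxygen, C4 and C6. C9 bears its hydrogen, the lactone carbonyl carbon, C1 and C5. The methoxy group stays on C6 and the methyl group on C5, at the two ends of the remaining double bond from the alkyne.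

Energies are electronic, at B3LYP-D3(BJ)/def2-SVP in the gas phase, counted from the complex of the two partners; how far a bond has come means the share made of its change in Wiberg bond order between the path's two ends. The step has a barrier of 28.4 kcal/mol and a reaction energy of -28.3 kcal/mol. The saddle point has C9-C5 at 2.32 Å (bond order 0.28) and C7-C6 at 2.17 Å (bond order 0.33). At the saddle point the two forming bonds have come 32% of their way on the mean; its class, 234 steps computed alike, has a median of 33%, with eight of ten from 31% to 35%: this step lies at the lower edge of that span, within a point of its end. Halved at the median of their reaction energies, -32.0 kcal/mol, these steps show a median of 32% at the saddle points of the more downhill half and of 34% in the other half: in this class the bonds have come less far at the saddle points of the more downhill steps; this step is of the less downhill half. Beside two other classes computed alike, from the most downhill on, each with its median reaction energy and the median of how far the bonds have come at its saddle points: an uncatalysed four-centre hydrosilylation of a carbonyl group, 44 steps: -36.5 kcal/mol, 42%; this step's class, 234 steps: -32.0 kcal/mol, 33%; a retro-Diels-Alder loss of an alkyne from a 7-oxanorbornadiene to a furan, 198 steps: +11.1 kcal/mol, 60%. Within 2 points of the median of this step's class: there lie eight of ten or more of its steps, and so much a next step of the class has to allow for; less far the more downhill that next step is. This step's reaction energy is better taken from ωB97M-V/def2-TZVP, which on the same geometries gives -35.3 kcal/mol. At ωB97M-V/def2-TZVP the median reaction energy for this step's class would be about -36 kcal/mol in place of -32.0 kcal/mol.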